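Student: What do I look at when two ring reactions like these are put side by side?

Tutor: Start from the two drawings. `N[c:8]1[cH:14]c(O)[nH:5][cH:13]1>>N[C@H:8]1[C-:14]=C(O)[NH:5][CH+:13]1` is the first reaction, and `C[c:6]1[c:10](N)[nH][nH:12][c:3]1=[O:11]>>C[C:6]([C:10]1(N)N[NH:12]1)=[C:3]=[O:11]` is the second reaction. Every heavy atom that takes part carries a label, and each label belongs to one drawing alone.

Take the first reaction whole. What goes in is `N[c:8]1[cH:14]c(O)[nH:5][cH:13]1`. It is a five-membered ring made of four carbons and one nitrogen. Going round from C8, the neighbours are C14, then an unlabelled carbon, then N5, then C13, which joins back to C8. C8 bears an amino group. C14 bears the hydrogen H14. The unlabelled carbon between C14 and N5 bears a hydroxyl group, and N5 and C13 bear one hydrogen each. Counted off the drawing, the molecule has six bonds to hydrogen: two in the amino group, one in the hydroxyl group, one on the ring nitrogen and two on ring carbons.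

One bond breaks and one forms. C14-H14 breaks. C8-H14 forms. H14 steps from one ring carbon to the ring carbon next to it. C8-C13 drops to a single bond. What comes out is `N[C@H:8]1[C-:14]=C(O)[NH:5][CH+:13]1`. C8 now holds four single bonds: to the amino group, to the former H14, to C14 and to C13. C14 has given up its hydrogen and is drawn with a negative formal charge, and it keeps a double bond to the hydroxyl-bearing carbon. C13 is drawn with a positive formal charge, next to N5. The ring is still there, with the same five members.

Each barrier is counted from the minimum at the reactant end of the path; all stand at ωB97M-V/def2-TZVP on geometries from B3LYP-D3(BJ)/def2-SVP in the gas phase. A frequency calculation at B3LYP-D3(BJ)/def2-SVP gives the zero-point and thermal terms; the temperature is 298.15 K. The first reaction's barrier in kcal/mol: electronic energy 78.1; with zero-point energy 75.7; enthalpy 75.4; free energy (harmonic, 1 atm) 76.0; free energy (low modes after Grimme, 1 M) 76.0.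

Now the second reaction. What goes in is `C[c:6]1[c:10](N)[nH][nH:12][c:3]1=[O:11]`. Again it is a five-membered ring, here of three carbons and two neighbouring nitrogens. Going round from C6, the neighbours are C10, then an unlabelled nitrogen, then N12, then C3, which joins back to C6. C6 bears a methyl group and C10 an amino group. Each ring nitrogen bears one hydrogen. C3 carries a double bond to O11, which stands outside the ring. The drawing holds seven bonds to hydrogen: three in the methyl group, two in the amino group and one on each ring nitrogen. Every one of them is found again in the product.

Here too one bond breaks and one forms. N12-C3 breaks, and the ring is open. N12-C10 forms. The new ring is three-membered, one carbon and two nitrogens. C10-C6 drops to a single bond. C3-C6 rises to a double bond. What comes out is `C[C:6]([C:10]1(N)N[NH:12]1)=[C:3]=[O:11]`. C3 now stands between two double bonds, one to C6 and one to O11. C6 keeps its methyl group and carries C10 on a single bond, and C10 holds the amino group and both nitrogens. The atoms N12, C10, C6 and C3 are linked by the changing bonds into a ring of four, and O11 stands outside it.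

The second reaction's barrier in kcal/mol: electronic energy 82.3; with zero-point energy 79.2; enthalpy 79.6; free energy (harmonic, 1 atm) 78.7; free energy (low modes after Grimme, 1 M) 78.7. Moving the standard state from 1 atm to 1 M leaves both free-energy barriers as they are: in each reaction one species goes in and one saddle point comes out. The low modes' treatment after Grimme moves the first reaction's barrier by 0.0 and the second's by 0.0 kcal/mol in the last step, apart from the standard state.

Read off the drawings, one or more of the bonds that form or break in the first reaction end at a hydrogen atom, in the second reaction none does; both start from one molecule and end as one.

The two are alike in other ways as well. Each starts from a five-membered ring with nitrogen in it, each has an amino group on one ring carbon and an oxygen on another, and each is a rearrangement of the atoms already present. They part in much else. One ring has one nitrogen, the other two. The oxygen is a hydroxyl group in one and a carbonyl oxygen in the other. A methyl group appears in one drawing alone. One product keeps its ring and is drawn with formal charges on two carbons. The other product trades its ring for a three-membered one with an open chain of cumulated double bonds beside it.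

A hydrogen going from one ring carbon to its neighbour places the first reaction among others of its kind, and in the calculation the first reaction's zero-point step, -2.4 kcal/mol, lies above the last tenth of the 830 reactions from one molecule, where a hydrogen goes from carbon to carbon: median -3.7, first and last tenth -5.2 and -2.7 kcal/mol. For the ring contraction that moves heavy atoms alone, -3.1 kcal/mol is the second reaction's zero-point step; the 2,894 reactions from one molecule with no hydrogen among the atoms whose bonds form or break, whose changing bonds close a ring of four, have a median of -1.9, with the first tenth at -3.3 and the last at -0.8 kcal/mol: it lies between the two tenths. With the hydrogen shift placed beside the ring contraction, zero-point energy shifts the second reaction's barrier by -3.1 and the first reaction's by -2.4 kcal/mol; 0.7 kcal/mol lies between the two steps, and the lower one is the second reaction's. Among the bonds to hydrogen, C14-H14 breaks and C8-H14 forms, and the first reaction has six modes above 2,500 cm-1 in the reactant and five at the saddle point; the second has seven and seven; in both the first count equals the number of bonds to hydrogen atoms. Sorted into the hydrogen stretches and everything else, of the two zero-point steps the modes above 2,500 cm-1 give -5.1 in the first reaction and -0.2 kcal/mol in the second, 4.9 kcal/mol apart, the lower in the first reaction; all other modes together give +2.7 in the first and -2.9 kcal/mol in the second. Hydrogen travels in one drawing and stays put in the other, and the calculation finds that the zero-point step is not the lower where a hydrogen is among the atoms whose bonds form or break: against the run of pairs of this kind, of which 79 in 100 show it. Finally, for the hydrogen shift and the ring contraction side by side, in electronic energy the second reaction's barrier is the higher by 4.2 kcal/mol, in free energy (low modes after Grimme, 1 M) by 2.7 kcal/mol: the gap has shrunk by 1.5 kcal/mol.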